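Two bonds have to change in `CC(C)[C@@H:1]([C:6]#[CH:7])[O:4][S:2]C>>CC(C)[CH:1]=[C:6]=[CH:7][S@:2](C)=[O:4]`: C7-S2 forms and C1-O4 breaks.

As drawn, from left to right, this step is a [2,3]-sigmatropic rearrangement of a propargylic sulfenate to an allenyl sulfoxide.

What else do the drawn structures demand? In the reactant, O4 stands between C1 and S2. S2 carries a methyl group, and C1 carries an isopropyl group, one hydrogen and the alkyne carbon C6, which is triple-bonded to the terminal carbon C7. In the product, S2 carries the methyl group, O4 and C7. C6-C1 rises to a double bond, and O4-S2 rises to a double bond. C7-C6 is triple in the reactant and double in the product, and the chain C1, C6, C7 is an allene.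

Where does the geometry come from? The saddle point and the minima on both sides were optimised at B3LYP-D3(BJ)/def2-SVP in gas phase. At the saddle point the reacting atoms C1, C6, C7, S2 and O4 form a ring of five atoms. Every other level in this account is a single point on those geometries. Two questions are open: how high is the barrier at each level, and how far does each value lie from the one at the geometry's own level?

The starting point needs stating. Unless something else is named, an energy here is an electronic energy at B3LYP-D3(BJ)/def2-SVP in the gas phase and a barrier is counted from the reactant at its lowest located minimum. For the rearrangement of the sulfenate, the geometry's own level has a barrier of 21.7 kcal/mol at B3LYP-D3(BJ)/def2-SVP in the gas phase, in electronic energy, above the reactant at its lowest located minimum.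

What do the other levels give? Take them by name, one basis set after another. The opening single point brings a barrier of 21.5 kcal/mol at B3LYP/6-31G(d)//B3LYP-D3(BJ)/def2-SVP in the gas phase, in electronic energy, above the reactant at its lowest located minimum. The next one has a barrier of 22.7 kcal/mol at B3LYP/def2-SVP//B3LYP-D3(BJ)/def2-SVP in the gas phase, in electronic energy, above the reactant at its lowest located minimum.

Two levels remain, and they share one basis set. One of this pair arrives at a barrier of 16.5 kcal/mol at B3LYP-D3(BJ)/def2-TZVP//B3LYP-D3(BJ)/def2-SVP in the gas phase, in electronic energy, above the reactant at its lowest located minimum. The other arrives at a barrier of 17.6 kcal/mol at PBE0-D3(BJ)/def2-TZVP//B3LYP-D3(BJ)/def2-SVP in the gas phase, in electronic energy, above the reactant at its lowest located minimum.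

How does the allenyl sulfoxide stand against the sulfenate? The geometry's own level has a 5.6 kcal/mol reaction energy at B3LYP-D3(BJ)/def2-SVP in the gas phase, in electronic energy, between the reactant and the product, each at its lowest located minimum. The two single points on the first two basis sets bring a 2.0 kcal/mol reaction energy at B3LYP/6-31G(d)//B3LYP-D3(BJ)/def2-SVP in the gas phase, in electronic energy, between the reactant and the product, each at its lowest located minimum and a 5.4 kcal/mol reaction energy at B3LYP/def2-SVP//B3LYP-D3(BJ)/def2-SVP in the gas phase, in electronic energy, between the reactant and the product, each at its lowest located minimum. The pair that shares a basis set brings a -7.2 kcal/mol reaction energy at B3LYP-D3(BJ)/def2-TZVP//B3LYP-D3(BJ)/def2-SVP in the gas phase, in electronic energy, between the reactant and the product, each at its lowest located minimum and a -8.4 kcal/mol reaction energy at PBE0-D3(BJ)/def2-TZVP//B3LYP-D3(BJ)/def2-SVP in the gas phase, in electronic energy, between the reactant and the product, each at its lowest located minimum.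

That leaves the second question, the distance of each barrier from the value at the geometry's own level. With B3LYP-D3(BJ)/def2-SVP as the reference, B3LYP/6-31G(d)//B3LYP-D3(BJ)/def2-SVP moves the barrier, counted from the reactant at its lowest located minimum, by no more than 0.2 kcal/mol, in electronic energy in the gas phase: the two values count as about the same. Turning to the pair, with B3LYP-D3(BJ)/def2-SVP as the reference, B3LYP-D3(BJ)/def2-TZVP//B3LYP-D3(BJ)/def2-SVP gives a barrier, counted from the reactant at its lowest located minimum, that is 5.2 kcal/mol lower, in electronic energy in the gas phase. For the remaining level, with B3LYP-D3(BJ)/def2-SVP as the reference, PBE0-D3(BJ)/def2-TZVP//B3LYP-D3(BJ)/def2-SVP gives a barrier, counted from the reactant at its lowest located minimum, that is 4.1 kcal/mol lower, in electronic energy in the gas phase.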